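In `C=[C:3](C)[C:1](=O)[O:8][CH:5](C)[OH:9]` the atoms that react lie along one chain. C3 is the substituted carbon of an isopropenyl unit and carries a methyl group and a methylene end. C1 is the carbonyl carbon of the ester group, joined to C3 on one side and to the ester oxygen O8 on the other. O8 leads to C5, which bears a methyl group, the hydrogen H5 and the hydroxyl oxygen O9. The whole step is written as `C=[C:3](C)[C:1](=O)[O:8][CH:5](C)[OH:9]>>[H]/[O+:9]=[C-:5]\C.C=[CH:3]C.O=[C:1]=[O:8]`. As drawn, C5-O8 breaks and C1-C3 breaks, which releases C1 with its two oxygens as `O=[C:1]=[O:8]`. C5-H5 breaks and C3-H5 forms, which turns the isopropenyl unit into `C=[CH:3]C`. What remains of C5, with its methyl group and O9, is `[H]/[O+:9]=[C-:5]\C`. The reacting atoms C3, C1, O8, C5 and H5 close a ring of five atoms at the transition state.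

The forecaster reasoned that C5-O8 should be the weakest link, since a lone pair on O9 could push O8 away. It reasoned that the charge separation so created would then drive the loss of carbon dioxide through C1-C3, and that the hydrogen transfer would come at the end. The forecaster pictured a path of two stretches through one saddle point, the opening one expected to belong to the carbon-oxygen bond. The forecaster argued that a step ending in a free carbene should be strongly uphill, so that its transition state should resemble the products. It judged that breaking two sigma bonds and making a carbene should be costly, and it committed to a value for the barrier.

Two conventions are needed to follow the path: barriers are counted from the minimum at the reactant end of the path; unless something else is named they are given in electronic energy, in the gas phase, at B3LYP-D3(BJ)/def2-SVP, and bond orders are Wiberg bond orders in the IAO basis and charges are IAO charges.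

The place to look on the reactant side is the pair of heavy-atom bonds that flank the departing carboxyl unit, set against the two bonds to H5. In the calculation, 25% into the stretch of the path in which the bonds change, the electronic energy at B3LYP-D3(BJ)/def2-SVP in the gas phase stands at 40.8 kcal/mol above the minimum at the reactant end of the path; C3-H5 is 1.99 Å long (bond order 0.03), C5-H5 is 1.09 Å long (0.88), C1-C3 is 1.66 Å long (0.86), C5-O8 is 1.98 Å long (0.54).

Where does the top of the path lie? The calculation finds that the transition state lies at 55% of the stretch of the path in which the bonds change. The climb to it comes out as an 85.2 kcal/mol barrier in electronic energy above the minimum at the reactant end of the path at B3LYP-D3(BJ)/def2-SVP in the gas phase. On the same geometries the second level gives a 90.1 kcal/mol barrier in electronic energy above the minimum at the reactant end of the path at ωB97M-V/def2-TZVP//B3LYP-D3(BJ)/def2-SVP in the gas phase. On the height: the blind forecast of 65.0 kcal/mol for the barrier in electronic energy above the minimum at the reactant end of the path at B3LYP-D3(BJ)/def2-SVP in the gas phase came out 20.2 kcal/mol too low. On the position of the saddle point: the blind forecast that the transition state would be late holds: judged by how far the bond changes have come, the transition state is late.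

How do the four bonds share the path? For the hydrogen, the calculation finds that along the path C5-H5 and C3-H5 change together. On the sequence of the two heavy-atom bonds: the blind forecast that C5-O8 would change before C1-C3 along the path has the numbers leaning in its favour: they put C5-O8 ahead, though not by enough on every measure for a firm call. On the shape of the path: the forecast that the path would run in two stages does not hold: along the path the bonds change in one stage.

What is left to inspect is the product end, where the three fragments and the position of H5 can be read from the same four distances. There, 98% into the stretch of the path in which the bonds change, the electronic energy at B3LYP-D3(BJ)/def2-SVP in the gas phase stands at 61.9 kcal/mol above the minimum at the reactant end of the path; C3-H5 is 1.10 Å long (bond order 0.85), C5-H5 is 1.98 Å long (0.08), C1-C3 is 2.61 Å long (0.03), C5-O8 is 2.52 Å long (0.03).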